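Which bonds have to be made and broken in `CC(C)OC[CH2:9][C:8](=O)[CH:7]=[N+:1]=[N-:5]>>CC(C)OC[CH2:9][CH:7]=[C:8]=O.[N:1]#[N:5]`? C9-C7 is the new bond, while C9-C8 breaks and C7-N1 breaks.

As drawn, from left to right, this step is a Wolff rearrangement.

What is the molecule on the left? It is a diazo ketone with an isopropyl ether at the end of its chain: the isopropyl group sits on an oxygen, that oxygen on a methylene carbon, and this carbon on the methylene C9. C9 is bonded to the carbonyl carbon C8, and C8 to C7, which bears one hydrogen and the diazo group. In that group N1 carries a formal positive charge and N5 a formal negative charge.

What stands on the right? Two molecules stand there, a ketene and dinitrogen, and neither carries a formal charge. N1-N5, a double bond on the left, is drawn as a triple bond in dinitrogen. In the ketene, C8-C7 rises to a double bond.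

What sits at the reacting atoms on that side? The atom that passes is C9, from C8 to C7, with its two hydrogens and the ether chain. C7 then bears C9 and one hydrogen, and C8 is bonded to C7 and its oxygen alone.

One set of geometries, optimised at B3LYP-D3(BJ)/def2-SVP, serves both levels; each reaction energy is taken between the separate, relaxed molecules of the two sides; the comparison is of electronic energies in the gas phase. For this step the calculation gives a reaction energy of -25.2 kcal/mol at B3LYP/def2-SVP and of -22.9 kcal/mol at B3LYP-D3(BJ)/def2-SVP; the shift is +2.3 kcal/mol. Within the class, over 110 counted steps, the shift has its median at +3.0 kcal/mol; +2.1 kcal/mol to +3.8 kcal/mol holds eight of ten; among those counted, this step lies inside that span. On a further step of the class, add 3.0 kcal/mol to the value at B3LYP/def2-SVP, and the result estimates that step's reaction energy at B3LYP-D3(BJ)/def2-SVP, allowing 0.9 kcal/mol, that span's farthest reach from its median; that margin is on the change of level alone. On this step: -25.2 kcal/mol plus 3.0 kcal/mol gives -22.2 kcal/mol; the value computed at B3LYP-D3(BJ)/def2-SVP is -22.9 kcal/mol; the two values lie 0.7 kcal/mol apart, inside the margin. With the geometries unchanged, a better level, ωB97M-V/def2-TZVP, gives this step a reaction energy of -34.0 kcal/mol.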